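Groups on the reacting atoms first, read straight off `F[C:5]F.CCO[C:3]1=[CH:1]C(=O)CCC1>>CCO[C@:3]12CCCC(=O)[C@H:1]1[C:5]2(F)F`. C3 carries an ethoxy group through its oxygen, and its other ring neighbour is a methylene carbon. C1 carries one hydrogen and stands next to the ketone carbon of the ring. C3 and C1 are the two ends of the ring's carbon-carbon double bond. The six-membered ring is a cyclohexenone: ketone carbon, then C1, then C3 in a row, with three methylene carbons closing the ring. The other molecule is difluorocarbene, and its carbon C5 is bonded to two fluorines and to nothing else.

As drawn, from left to right, this step is an addition of a singlet carbene to an alkene (cyclopropanation).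

Two bonds form, C5-C3 and C5-C1, each from the carbene carbon to one end of the double bond. C3-C1 drops to a single bond. New in the product is a three-membered ring of C1, C3 and C5, fused to the six-membered ring at C3-C1. C5 now bears two ring bonds beside its two fluorines, C3 bears the ethoxy group on a carbon with no hydrogen, and C1 keeps its hydrogen beside the ketone carbon. C3 and C1 are drawn as stereocentres.

Barriers from the separated molecules, in electronic energy, in the gas phase, on geometries optimised at B3LYP-D3(BJ)/def2-SVP. +2.0 kcal/mol: by so much this step's barrier moves from M06-2X/def2-TZVP, 13.5 kcal/mol, to ωB97M-V/def2-TZVP, 15.5 kcal/mol. In its class the 34 steps computed alike have a median move of +2.2 kcal/mol; eight of ten moves range from +2.0 kcal/mol to +2.4 kcal/mol: this step lies at the lower edge of that span. For a next step computed alike expect the barrier at ωB97M-V/def2-TZVP within 0.2 kcal/mol of its barrier at M06-2X/def2-TZVP plus the class's median: for eight of ten or more of the counted steps the allowance was enough. Before anything is added, this step's two barriers stand 2.0 kcal/mol apart; the class's median added gives a sum of 15.7 kcal/mol, 0.2 kcal/mol away: within the allowance. This step belongs to the 34 steps counted.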